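On the reacting chain of `Brc1ccc([C:2](=[CH2:4])/[CH:6]=[CH:5]\[CH:11]=[CH:1]/[CH3:7])cc1>>Brc1ccc(/[C:2]([CH3:4])=[CH:6]/[CH:5]=[CH:11]\[CH:1]=[CH2:7])cc1`, a para-bromophenyl group sits on C2 and the methyl carbon C7 sits on C1. The step drawn here, read from left to right, is a [1,7]-sigmatropic hydrogen shift. The reactant is an open-chain conjugated triene whose seven chain carbons run C4, C2, C6, C5, C11, C1, C7. C4 is a methylene end, joined by a double bond to C2, and C2 also bears the aryl group and a single bond to C6. The other two double bonds of the triene are C5-C6 and C1-C11, linked by the single bond C5-C11. Both are drawn cis: C2 and C11 stand on one side of C5-C6, and C5 and C7 stand on one side of C1-C11. C6, C5, C11 and C1 each bear one hydrogen and no other substituent. C7 bears three hydrogens, and one of them, H7, is the reacting hydrogen. The bromine stands para on the benzene ring, and no bond of that ring is among those that change. One bond to hydrogen is exchanged for another: H7-C7 breaks and H7-C4 forms. Along the chain, C2-C4 drops to a single bond, C5-C6 drops to a single bond and C1-C11 drops to a single bond. In the same step C2-C6 rises to a double bond, C5-C11 rises to a double bond and C1-C7 rises to a double bond. The product is an open-chain triene with a new methyl group, C4, on C2 and a new methylene end, C7, on C1. Across the new C2-C6 double bond the aryl group stands trans to C5, and the new C5-C11 double bond is drawn cis. Counted from the reactant at its lowest located minimum; in this class one molecule passes through the saddle point; all at B3LYP-D3(BJ)/def2-SVP in the gas phase, the geometries and harmonic frequencies too. Added here is the change in zero-point energy, the energy that a molecule's vibrations keep even at absolute zero. 18.8 kcal/mol in electronic energy, 16.6 kcal/mol with zero-point energy: a correction of -2.2 kcal/mol. Over 333 counted reactions of the class: a median of -2.6 kcal/mol, -3.0 kcal/mol to -2.2 kcal/mol for four in five. Among these reactions a correction of -2.6 kcal/mol brought the electronic barrier to the one with zero-point energy, within a margin of 0.4 kcal/mol, in at least four cases in five. Here: 18.8 kcal/mol less 2.6 kcal/mol leaves 16.2 kcal/mol, against 16.6 kcal/mol computed: 0.4 kcal/mol apart, inside the margin.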